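`CC[N:8]=[N+:4]=[N-:9].C[C:3](C=O)=[CH2:2]>>CC[N:8]1[N:4]=[N:9][CH2:2][C@@:3]1(C)C=O`

`CC[N:8]=[N+:4]=[N-:9].CC(=O)[C:3](C)=[CH2:2]>>CC[N:8]1[N:4]=[N:9][CH2:2][C@:3]1(C)C(C)=O`

Taken from left to right as drawn, the one reaction is a 1,3-dipolar cycloaddition of an azide to an alkene and so is the other.

The formyl member and the acetyl member have the same azide on the left-hand side: ethyl azide, a chain of three nitrogen atoms with the ethyl group on N8, N4 in the middle and N9 at the end. Beside it stands an alkene with the double bond C3-C2; C2 is a methylene carbon, and C3 bears a methyl group and a carbonyl group. The right-hand side of each reaction is one molecule with a ring of five atoms: N8, N4, N9, C2 and C3. Two bonds form, N8-C3 and N9-C2, and neither exists on the left-hand side. N8-N4 drops to a single bond, C3-C2 drops to a single bond, and the formal charges on N4 and N9 are gone; no bond breaks. The one group that is changed is the carbonyl group on C3: a formyl group in the formyl member, an acetyl group in the acetyl member, with a methyl group in place of the hydrogen on the carbonyl carbon. On the left-hand side this group sits on a carbon of the double bond; on the right-hand side it sits on the ring carbon C3. On both sides it stands directly on an atom whose bonds change.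

The reaction energies compared are electronic ones, for the gas phase; lower means more negative or less positive, and a lower member is named only where the two differ by more than 1.0 kcal/mol; the same structures, those optimised at B3LYP-D3(BJ)/def2-SVP, are used at both levels; both reaction energies are defined alike: the difference between the separate, relaxed molecules of the two sides, with the left-hand side subtracted. For the reaction energy at M06-2X/def2-TZVP the calculation returns -24.9 kcal/mol for the formyl member and -26.1 kcal/mol for the acetyl member: the acetyl member is lower in reaction energy by 1.2 kcal/mol. At ωB97M-V/def2-TZVP, -27.9 kcal/mol is computed as the reaction energy of the formyl member, -29.4 kcal/mol as that of the acetyl member: the acetyl member is lower in reaction energy by 1.5 kcal/mol. Run the acetyl member's reaction forwards and the formyl member's backwards, on paper: the energy of that exchange is the acetyl member's reaction energy less the formyl member's. On going from M06-2X/def2-TZVP to ωB97M-V/def2-TZVP the reaction energy of the formyl member shifts by -3.0 kcal/mol, the one of the acetyl member by -3.3 kcal/mol; the difference reads -1.2 kcal/mol at M06-2X/def2-TZVP and -1.5 kcal/mol at ωB97M-V/def2-TZVP and so changes by 0.3 kcal/mol. From 505 reactions of this class 490 pairs were formed and counted: a reaction energy shifts by 3.4 kcal/mol in the median, a difference by 0.2 kcal/mol (sizes only); eight in ten differences change by 0.4 kcal/mol at most; of 333 pairs with a lower member at M06-2X/def2-TZVP, that member is still the lower at ωB97M-V/def2-TZVP in 317, the other one in none, and the call is too close in 16; this pair is part of that count. Given a further pair from this class, take the difference as it stands at M06-2X/def2-TZVP and use that value at ωB97M-V/def2-TZVP: eight pairs out of ten stay within 0.4 kcal/mol; the ranking is kept in 317 of 333 ranked pairs; one reaction energy alone shifts by 3.4 kcal/mol in the median, at least double the 0.2 kcal/mol of a difference; the 0.4 kcal/mol reflects how the differences scatter, not how accurate either level is. For this pair the rule is off by 0.3 kcal/mol, a miss within the 0.4 kcal/mol that covers eight pairs in ten; the ranking is the same both times: the acetyl member lies lower at M06-2X/def2-TZVP and at ωB97M-V/def2-TZVP.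

How often such an estimate holds was counted on some computed cases of the class; for further cases it may hold less often.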